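The cyclopentyl member: `C[N+:6](C)([O-:7])[CH2:8][C:2]#[C:4]C1CCCC1>>C[N:6](C)[O:7][C:4](C1CCCC1)=[C:2]=[CH2:8]`

The 1,3-dioxolan-2-yl member: `C[N+:6](C)([O-:7])[CH2:8][C:2]#[C:4]C1OCCO1>>C[N:6](C)[O:7][C:4](C1OCCO1)=[C:2]=[CH2:8]`

Read from left to right, both reactions drawn here are of one class: each is a [2,3] shift of propargylamine N-oxides to O-allenyl hydroxylamines.

One group is swapped: C4 carries a cyclopentyl group in the cyclopentyl member and a 1,3-dioxolan-2-yl group in the 1,3-dioxolan-2-yl member. Both groups are five-membered rings. The cyclopentyl ring is all carbon, while the 1,3-dioxolan-2-yl ring holds two oxygens, with the attachment carbon between them.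

The rest of each reactant is identical. N6 has a formal positive charge and bears two methyl groups, O7 and the methylene carbon C8. O7 has the formal negative charge. C8 is bonded to C2, and C2 is triply bonded to C4, so the alkyne stands between the methylene carbon and the ring group.

Both reactions make the same drawn changes: a new bond C4-O7 forms and C8-N6 breaks. The nitrogen-oxygen bond stays. C4-C2 is drawn triple on the left and double on the right, and C2-C8 rises to a double bond. The changed group therefore sits directly on C4, an atom that gains a bond to O7, and its own ring bonds stay as drawn.

Each product is an allene running through C8, C2 and C4. C8 is a methylene end, and C4 holds the ring group and O7, which is still bonded to a now neutral dimethylamino nitrogen.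

A barrier means, for both members, the height above the reactant at its lowest located minimum; at 1.0 kcal/mol or less a gap counts as too close to call; all barriers here are electronic energies from one level, B3LYP-D3(BJ)/def2-SVP; the geometries come from the gas phase for both media.

In the gas phase the calculation gives 13.1 kcal/mol for the cyclopentyl member and 11.4 kcal/mol for the 1,3-dioxolan-2-yl member, a gap of 1.7 kcal/mol with the 1,3-dioxolan-2-yl member as the lower.

The cyclopentyl member comes to a barrier of 15.8 kcal/mol in a conductor-like polarizable continuum model of toluene, the 1,3-dioxolan-2-yl member to one of 13.6 kcal/mol: the two lie 2.2 kcal/mol apart, and the 1,3-dioxolan-2-yl member has the lower barrier.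

The barriers move by +2.7 kcal/mol for the cyclopentyl member and by +2.2 kcal/mol for the 1,3-dioxolan-2-yl member between the gas phase and the conductor-like model of toluene; the gap between the two, counted as the 1,3-dioxolan-2-yl member's barrier less the cyclopentyl member's, changes from -1.7 kcal/mol to -2.2 kcal/mol, by 0.5 kcal/mol.

With 46 pairs of 36 reactions of this class counted, the same change of medium moves a barrier by 1.6 kcal/mol in the median and a pair's gap by 0.2 kcal/mol, sizes without sign; eight of ten gaps move by 0.4 kcal/mol or less; taken over the 18 pairs whose gap is called in the gas phase: the same order in the conductor-like model of toluene in 15, the other order in none, too close to call in 3; this pair is one of those counted.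

As for a further pair of this class, the gap in the gas phase carries over to the conductor-like model of toluene as it is, within 0.4 kcal/mol in eight cases of ten; a single barrier is another matter: its median move, 1.6 kcal/mol, is at least twice the gap's, 0.2 kcal/mol; the 0.4 kcal/mol comes from the spread of the gaps' moves and says nothing of the error of the continuum model.

With 0.5 kcal/mol, the move of this pair's gap lies beyond the allowance of 0.4 kcal/mol; the order of the two holds, with the 1,3-dioxolan-2-yl member the lower in the gas phase as in the conductor-like model of toluene.

How often such an estimate holds was counted on some computed cases of the class; for further cases it may hold less often.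

B3LYP-D3(BJ)/def2-SVP puts the gas-phase barriers too low: on the same geometries ωB97M-V/def2-TZVP gives 22.5 kcal/mol for the cyclopentyl member and 20.7 kcal/mol for the 1,3-dioxolan-2-yl member.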